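In `O=[S:9]1(=O)[CH2:3][CH:2]=[CH:1][C:5](C2CCC2)=[CH:6][CH2:4]1>>O=[S:9]=O.C1CC(/[C:5](=[CH:1]/[CH:2]=[CH2:3])[CH:6]=[CH2:4])C1`, the sulfur S9 carries two oxo oxygens and is flanked by two methylene groups, C3 and C4, which are joined in turn to the alkene carbons C2 and C6.

The step drawn here, read from left to right, is a cheletropic loss of sulfur dioxide from a 2,7-dihydrothiepine 1,1-dioxide to a hexa-1,3,5-triene whose middle double bond is cis along the chain.

The seven-membered ring of the reactant runs through S9, C3, C2, C1, C5, C6 and C4, and its double bonds C2-C1 and C5-C6 are linked by the single bond C1-C5. C5 bears a cyclobutyl group, while C1, C2 and C6 bear one hydrogen each. The substituted carbon stands two bonds from C4 and three bonds from C3, so the two methylene carbons are different as drawn. The bonds C3-S9 and C4-S9 break, and S9 leaves with its two oxygens as sulfur dioxide. C3-C2, C1-C5 and C6-C4 each rise to a double bond, and C2-C1 and C5-C6 each drop to a single bond. In the triene, C3 and C4 are methylene ends, and the cyclobutyl group stands on the new double bond C1-C5.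

Both barriers are electronic energies in the gas phase, counted from the reactant at its lowest located minimum, on geometries from B3LYP-D3(BJ)/def2-SVP. This step's barrier reads 19.7 kcal/mol at B3LYP/def2-SVP and 21.4 kcal/mol at B3LYP-D3(BJ)/def2-SVP, a move by +1.7 kcal/mol. Over 109 steps of the class, computed alike, that change has a median of +1.6 kcal/mol; its middle eight tenths run from +0.8 kcal/mol to +1.8 kcal/mol: this step lies inside that span. What to allow for on a next step of this class computed alike: 0.8 kcal/mol around the barrier at B3LYP/def2-SVP with the class's median added, as in eight of ten or more of these steps. With nothing added this step's barriers at B3LYP/def2-SVP and at B3LYP-D3(BJ)/def2-SVP lie 1.7 kcal/mol apart; the class's median added gives a sum of 21.3 kcal/mol, 0.1 kcal/mol away: within the allowance. This step is one of the 109 steps counted. B3LYP-D3(BJ)/def2-SVP puts this step's barrier too low: on the same geometries ωB97M-V/def2-TZVP gives 38.6 kcal/mol.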